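`C/[N+:2]([CH2-:9])=[CH:8]/[C:3](C)=O.FC(F)(F)[C:5]#[CH:6]`

What changes in the barrier and the transition state of the cycloaddition of the ylide `[CH2-:9]/[N+:2](C)=[CH:8]\[C:3](C)=O` to a terminal alkyne when the group on C5 of the alkyne is a 2-pyridyl group in place of a trifluoromethyl group?

As drawn, the ylide has a methyl group on N2, an acetyl group on C8 and a bare methylene end at C9. With the trifluoromethyl group on C5 the reaction is `C/[N+:2]([CH2-:9])=[CH:8]/[C:3](C)=O.FC(F)(F)[C:5]#[CH:6]>>C[N:2]1[CH2:9][CH:6]=[C:5](C(F)(F)F)[C@@H:8]1[C:3](C)=O`, and with the 2-pyridyl group it is `C/[N+:2]([CH2-:9])=[CH:8]/[C:3](C)=O.c1ccc([C:5]#[CH:6])nc1>>C[N:2]1[CH2:9][CH:6]=[C:5](c2ccccn2)[C@H:8]1[C:3](C)=O`. In each case C8-C5 forms and C9-C6 forms. The product is a five-membered ring. C5-C6, a triple bond in the alkyne, is a double bond in the product, and N2-C8, a double bond in the ylide as drawn, becomes a single bond. The varied group stands on C5, an atom that gains a bond, and the ylide is unchanged.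

From these structures the forecaster reasoned that the filled orbital of the ylide would meet the empty orbital of the alkyne. It reasoned that the trifluoromethyl group would pull strongly through induction and sink that empty orbital sharply. The 2-pyridyl group was thought to act through conjugation, a weaker pull to the forecaster. The forecaster expected the flat ring to have to twist as C5 pyramidalized, a mistaken picture of C5, which bends from linear toward trigonal planar. The lone pair of the ring nitrogen should repel the ylide mildly. The forecaster concluded that the stronger acceptor should have the lower barrier. It expected this to be the trifluoromethyl member, and it guessed the size of the gap.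

Here the level is ωB97M-V/def2-TZVP//B3LYP-D3(BJ)/def2-SVP in the gas phase, energies are told in electronic energy and a barrier is measured from the separated molecules, save where something else is named. The blind forecast that the trifluoromethyl member would have the lower barrier holds: the barrier in electronic energy above the separated molecules at ωB97M-V/def2-TZVP//B3LYP-D3(BJ)/def2-SVP in the gas phase for the trifluoromethyl member, 0.2 kcal/mol, is lower than that for the 2-pyridyl member, 2.3 kcal/mol. On the width of the gap, the blind forecast of 2.5 kcal/mol for the gap by which the trifluoromethyl member would lie below the other, both barriers taken in electronic energy above the separated molecules at ωB97M-V/def2-TZVP//B3LYP-D3(BJ)/def2-SVP in the gas phase, came out 0.4 kcal/mol too large, which counts as a hit. Across the pair, the barrier in electronic energy above the separated molecules at ωB97M-V/def2-TZVP//B3LYP-D3(BJ)/def2-SVP in the gas phase of the 2-pyridyl member lies 2.1 kcal/mol above that of the trifluoromethyl member. For comparison, the barrier in electronic energy above the separated molecules at B3LYP-D3(BJ)/def2-SVP in the gas phase for the trifluoromethyl member, -3.8 kcal/mol, and that for the 2-pyridyl member, -2.9 kcal/mol, are about the same.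

Next come the two transition states. For these, bond orders are Wiberg bond orders in the IAO basis, at B3LYP-D3(BJ)/def2-SVP. The transition state is early in both members. The changed group stands on C5. The bond to ask about next is C8-C5. C8-C5 at the transition state of the trifluoromethyl member, 2.53 Å, is shorter than that bond at the transition state of the 2-pyridyl member, 2.69 Å. For its bond order, the share of its change in bond order that C8-C5 has made at the transition state of the trifluoromethyl member, 17%, and that at the transition state of the 2-pyridyl member, 12%, are about the same. The remaining forming bond is C9-C6, at the end of the alkyne that carries hydrogen. C9-C6 at the transition state of the 2-pyridyl member, 2.21 Å, is shorter than that bond at the transition state of the trifluoromethyl member, 2.40 Å, and the share of its change in bond order that C9-C6 has made at the transition state of the 2-pyridyl member, 30%, is larger than that at the transition state of the trifluoromethyl member, 22%.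

Now the two forming bonds within each member. C9-C6 at the transition state of the trifluoromethyl member, 2.40 Å, is shorter than C8-C5, 2.53 Å. C8-C5 at the transition state of the 2-pyridyl member, 2.69 Å, is longer than C9-C6, 2.21 Å, and at the transition state of the 2-pyridyl member, C9-C6 is further along than C8-C5.

The step ends at the ring drawn above. For the two products, the reaction energy in electronic energy between the separate, relaxed molecules of the two sides at ωB97M-V/def2-TZVP//B3LYP-D3(BJ)/def2-SVP in the gas phase for the 2-pyridyl member, -75.2 kcal/mol, is higher than that for the trifluoromethyl member, -78.0 kcal/mol.

Does the C8-C5 distance at the transition state go along with the barrier here?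

In this pair the lower barrier in electronic energy above the separated molecules at ωB97M-V/def2-TZVP//B3LYP-D3(BJ)/def2-SVP in the gas phase goes with the shorter C8-C5 distance at the transition state.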